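`CN(C)C(=O)[C@H:6]1[CH2:7][C:9](=O)[O:8]1>>CN(C)C(=O)[CH:6]=[CH2:7].O=[C:9]=[O:8]`

`O=[C:9]1[CH2:7][C@H:6](c2ccc(Br)cc2)[O:8]1>>O=[C:9]=[O:8].Brc1ccc([CH:6]=[CH2:7])cc1`

As drawn, from left to right, either reaction is a loss of carbon dioxide from a beta-lactone ([2+2] cycloreversion to an alkene).

One group changes between the two structures, the one on C6: a dimethylcarbamoyl group in the dimethylcarbamoyl member, a 4-bromophenyl group in the 4-bromophenyl member. In the dimethylcarbamoyl member, C6 is attached to an amide carbonyl carbon whose nitrogen carries two methyl groups. In the 4-bromophenyl member, C6 is attached to a benzene ring with bromine on the ring carbon opposite. Each starting material is a beta-lactone, a four-membered ring of three carbons and one oxygen. Going round the ring, C6 is bonded to C7, C7 to the carbonyl carbon C9, C9 to the ring oxygen O8, and O8 back to C6. C6 also carries one hydrogen, and C7 is a methylene. In both members, the ring bonds C7-C9 and C6-O8 break. C7-C6 rises to a double bond, and so does O8-C9. The changed group sits directly on C6, an atom that loses its bond to O8, and it stays attached there. The products are carbon dioxide, which holds C9 and O8, and an alkene with C7 as its methylene end. The dimethylcarbamoyl member gives an acrylamide with two methyl groups on nitrogen, and the 4-bromophenyl member gives a styrene with bromine on the ring.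

Each structure is the one optimised in the gas phase, with the solvent model added by a single-point calculation; the barriers are given in electronic energy, all of them at B3LYP-D3(BJ)/def2-SVP; a barrier means, for both members, the height above the reactant at its lowest located minimum; a gap is called only where it is larger than 1.0 kcal/mol.

In the gas phase one finds a barrier of 38.4 kcal/mol for the dimethylcarbamoyl member and of 32.0 kcal/mol for the 4-bromophenyl member: the 4-bromophenyl member has the lower barrier, by 6.4 kcal/mol.

In a conductor-like polarizable continuum model of toluene, the dimethylcarbamoyl member has a barrier of 37.6 kcal/mol and the 4-bromophenyl member one of 29.0 kcal/mol: the 4-bromophenyl member has the lower barrier, by 8.6 kcal/mol.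

The change from the gas phase to the conductor-like model of toluene moves the dimethylcarbamoyl member's barrier by -0.8 kcal/mol and the 4-bromophenyl member's by -3.0 kcal/mol: the gap (the 4-bromophenyl member's barrier less the dimethylcarbamoyl member's) goes from -6.4 kcal/mol to -8.6 kcal/mol and so moves by 2.2 kcal/mol.

With 196 pairs of 106 reactions of this class counted, barriers move by 2.2 kcal/mol in the median, gaps by 0.8 kcal/mol, each taken without its sign; in eight of ten pairs the gap moves by 1.6 kcal/mol at most; among the 151 pairs with a called gap in the gas phase the order is the same in the conductor-like model of toluene for 145, the other way round for none and too close to call for 6; the count takes in this pair too.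

With a further pair of the class in view, what the gap is in the gas phase serves as the estimate in the conductor-like model of toluene, and eight of ten stay within 1.6 kcal/mol of that; a single barrier is another matter: its median move, 2.2 kcal/mol, is at least twice the gap's, 0.8 kcal/mol; none of these numbers says how accurate the continuum model is.

For this pair the gap's move is 2.2 kcal/mol: beyond the 1.6 kcal/mol that covers eight cases of ten; the order of the two holds, with the 4-bromophenyl member the lower in the gas phase as in the conductor-like model of toluene.

How often such an estimate holds was counted on some computed cases of the class; for further cases it may hold less often.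

With the geometries unchanged, a better level, ωB97M-V/def2-TZVP, gives gas-phase barriers of 44.5 kcal/mol for the dimethylcarbamoyl member and 39.2 kcal/mol for the 4-bromophenyl member.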